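I start with what hangs on the ring atoms: `C[C@:6]1(CC#N)[CH:9]=[CH:4][S:2]1>>C/[C:6](CC#N)=[CH:9]\[CH:4]=[S:2]`. As drawn, from left to right, this step is a four-electron ring opening of a 2H-thiete. The left side is a four-membered ring holding one sulfur and three carbons. C6 is bonded to S2 and C9, and it carries a methyl group and a cyanomethyl group, which makes it a stereocentre as drawn. C9 and C4 each carry one hydrogen and share the ring's double bond, and S2 closes the ring between C4 and C6. The right side is an open chain that ends in a thioaldehyde, with C4 as its carbon and S2 as its sulfur. The S2-C6 bond breaks, and no new bond joins atoms that were apart. C9-C6 rises to a double bond, S2-C4 rises to a double bond, and C4-C9 drops to a single bond. C6 is now an alkene carbon bearing the methyl and cyanomethyl groups. Electronic energies in the gas phase are used throughout; the geometries come from B3LYP-D3(BJ)/def2-SVP and stay the same at both levels; by reaction energy is meant the difference between the reactant and the product, each at its lowest located minimum. The reaction energy of this step is -3.6 kcal/mol at M06-2X/def2-TZVP, -2.1 kcal/mol at ωB97M-V/def2-TZVP: a shift of +1.5 kcal/mol. Over 106 counted steps of this class, shifts run from +0.6 kcal/mol to +2.1 kcal/mol in eight cases of ten, with a median of +1.4 kcal/mol; among those counted, this step lies inside that span. On a further step of the class, the estimate of the reaction energy at ωB97M-V/def2-TZVP is the value at M06-2X/def2-TZVP plus 1.4 kcal/mol, allowing 0.8 kcal/mol, as far as that span reaches from the median; such a margin covers the move from one level to the other and says nothing of the error left at the second; the margin, 0.8 kcal/mol, is more than half of the median's 1.4 kcal/mol: the rule tells which way the reaction energy shifts rather than by how much. On this step: -3.6 kcal/mol plus 1.4 kcal/mol gives -2.2 kcal/mol, where ωB97M-V/def2-TZVP gives -2.1 kcal/mol, 0.1 kcal/mol away, inside the margin; taken over unchanged, the value at M06-2X/def2-TZVP would lie 1.5 kcal/mol from the one at ωB97M-V/def2-TZVP.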